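We begin with the ring of atoms in which the bonds change, and to find it we write the step down: `C[C:5](=[CH2:6])[C:1](Cl)=[CH2:2].FC(F)C[CH:8]=[O:4]>>C[C:5]1=[C:1](Cl)[CH2:2][C@@H:8](CC(F)F)[O:4][CH2:6]1`. Let us walk around it from C2: on to C1, C5, C6, O4, C8, and back to C2. At the saddle point these reacting atoms form a ring of six atoms, and the transition state is exo. As drawn, from left to right, this step is a hetero-Diels-Alder reaction of a diene with a heterodienophile. On the left, C1 carries the chlorine and C5 the methyl group, while C8 carries the difluoroethyl group.

Now we read the two sides against each other. C2-C8 forms, and C6-O4 forms. C1-C5 rises to a double bond. C2-C1 drops to a single bond, C5-C6 drops to a single bond, and C8-O4 drops to a single bond.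

The saddle point and the minima on both sides are optimised at B3LYP-D3(BJ)/def2-SVP, and every other level here is a single point on those geometries. How high is the barrier at that level? What reaction energy goes with it? And how far does each number differ when the basis set changes, or the functional, while the structures stay as they are?

The level is B3LYP-D3(BJ)/def2-SVP in the gas phase, the energies are given in electronic energy and a barrier is counted from the separated molecules, unless something else is named. The calculation gives a 15.5 kcal/mol barrier in electronic energy above the separated molecules at B3LYP-D3(BJ)/def2-SVP in the gas phase. The step as a whole comes out with a reaction energy of -33.2 kcal/mol in electronic energy between the separate, relaxed molecules of the two sides at B3LYP-D3(BJ)/def2-SVP in the gas phase.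

We take one functional after another, and within each functional one basis set after another. We start with the level that departs from the optimisation level in its basis set alone. On those geometries we obtain a 14.8 kcal/mol barrier in electronic energy above the separated molecules at B3LYP-D3(BJ)/6-31G(d)//B3LYP-D3(BJ)/def2-SVP in the gas phase. Alongside it stands a reaction energy of -33.2 kcal/mol in electronic energy between the separate, relaxed molecules of the two sides at B3LYP-D3(BJ)/6-31G(d)//B3LYP-D3(BJ)/def2-SVP in the gas phase. In electronic energy in the gas phase, the change from B3LYP-D3(BJ)/def2-SVP to B3LYP-D3(BJ)/6-31G(d)//B3LYP-D3(BJ)/def2-SVP moves the barrier, counted from the separated molecules, by 0.7 kcal/mol: the two values count as about the same.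

Then we change the functional and keep the basis set of the optimisation. Here we find a 14.0 kcal/mol barrier in electronic energy above the separated molecules at PBE0-D3(BJ)/def2-SVP//B3LYP-D3(BJ)/def2-SVP in the gas phase. The step as a whole has a reaction energy of -41.8 kcal/mol in electronic energy between the separate, relaxed molecules of the two sides at PBE0-D3(BJ)/def2-SVP//B3LYP-D3(BJ)/def2-SVP in the gas phase. In electronic energy in the gas phase, the change from B3LYP-D3(BJ)/def2-SVP to PBE0-D3(BJ)/def2-SVP//B3LYP-D3(BJ)/def2-SVP lowers the barrier, counted from the separated molecules, by 1.5 kcal/mol.

Within this functional the basis set changes next. What does the barrier come to now? On the same geometries we reach an 18.2 kcal/mol barrier in electronic energy above the separated molecules at PBE0-D3(BJ)/def2-TZVP//B3LYP-D3(BJ)/def2-SVP in the gas phase. With it goes a reaction energy of -36.4 kcal/mol in electronic energy between the separate, relaxed molecules of the two sides at PBE0-D3(BJ)/def2-TZVP//B3LYP-D3(BJ)/def2-SVP in the gas phase. In electronic energy in the gas phase, the change from B3LYP-D3(BJ)/def2-SVP to PBE0-D3(BJ)/def2-TZVP//B3LYP-D3(BJ)/def2-SVP raises the barrier, counted from the separated molecules, by 2.7 kcal/mol.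

The remaining level differs from the optimisation in functional and basis set both. On the same geometries, the calculation arrives at a 22.3 kcal/mol barrier in electronic energy above the separated molecules at ωB97X-D/6-311+G(d,p)//B3LYP-D3(BJ)/def2-SVP in the gas phase. Beside it we write a reaction energy of -33.3 kcal/mol in electronic energy between the separate, relaxed molecules of the two sides at ωB97X-D/6-311+G(d,p)//B3LYP-D3(BJ)/def2-SVP in the gas phase. In electronic energy in the gas phase, the change from B3LYP-D3(BJ)/def2-SVP to ωB97X-D/6-311+G(d,p)//B3LYP-D3(BJ)/def2-SVP raises the barrier, counted from the separated molecules, by 6.8 kcal/mol.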